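On the board we have one chain molecule: an amidine carbon, bearing an imine nitrogen and an amino group, is bonded to a carbon that holds a primary amine and an aminovinyl arm. As drawn it splits into a diaminocarbene fragment and an unsaturated imine.

`[H]/[N:5]=[C:3](\N)[CH:1](/C=C\N)[NH2:2]>>[NH2+]=[C-:3][NH2:5].[H]/[N:2]=[CH:1]/C=C\N`

N5-H2 forms, while C1-C3 and N2-H2 break, and the reacting atoms close a ring of five atoms at the transition state. For the two fragments, where the path ends, the product molecules lie side by side in one complex.

In e, and in the order reactant end of the path, transition state, product end, the named atoms bear these IAO charges, at B3LYP-D3(BJ)/def2-SVP: C3 0.27, 0.11, -0.12; C1 -0.02, 0.05, 0.06; N2 -0.55, -0.64, -0.51; H2 0.25, 0.26, 0.27; N5 -0.54, -0.41, -0.41.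

C3 is the amidine carbon, flanked by the imine nitrogen and the amino group, and it ends as the carbene carbon of the small fragment; in the calculation the largest shift toward negative charge among the named atoms on the way to the transition state is C3's: 0.16 e. N5 is the imine nitrogen on that carbon, the atom that receives H2, and here the largest shift toward positive charge among the named atoms on the way to the transition state is N5's: 0.13 e.

Again reactant end, transition state, product end of the path: the Wiberg orders (IAO basis, at B3LYP-D3(BJ)/def2-SVP) of the bonds that change: N5-H2 0.04, 0.69, 0.85; C1-C3 0.93, 0.48, 0.01; N2-H2 0.88, 0.20, 0.05; C3-N5 1.77, 1.55, 1.47; C1-N2 1.01, 1.40, 1.72; besides these, the bond from C3 to its unlabelled amino nitrogen goes from single to double as drawn.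

N2-H2 is the bond between the amine nitrogen and the hydrogen that crosses the ring, and C1-C3 is the carbon-carbon link between the two fragments; we read that at the transition state N2-H2, which breaks, has gone through 82% of its change in bond order, the most among the bonds that form or break, and C1-C3, which breaks, through 50%, the least.

In the mode that belongs to the single imaginary frequency of 341i cm-1 at the transition state, N2-H2 has the largest share of the stretching of the three forming and breaking bonds: 53%.

The Wiberg orders of an atom's own changing bonds, summed at the reactant end of the path, then at the transition state, then at the product end: C3 (C1-C3 and C3-N5): 2.70, 2.03, 1.48, with a value at the transition state that is neither its lowest nor its highest by as much as 0.10; N5 (N5-H2 and C3-N5): 1.81, 2.24, 2.32, with a value at the transition state that is neither its lowest nor its highest by as much as 0.10.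

For the cleavage of this chain at C1-C3 with the hydrogen passing to N5, the computed path shows a barrier of 47.3 kcal/mol in electronic energy above the minimum at the reactant end of the path at ωB97M-V/def2-TZVP//B3LYP-D3(BJ)/def2-SVP in the gas phase.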